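Exam question: trace the step `CC(=O)N(C)[C:5]1=[CH:8][C@@H:6](C)[O:3]1>>CC(=O)N(C)[C:5](/[CH:8]=[CH:6]/C)=[O:3]` from the reactant end of its path to the product end, and say where its transition state lies and how high its barrier is.

The bond that has to be broken is O3-C6. O3-C5 rises to a double bond, C8-C6 rises to a double bond, and C5-C8 drops to a single bond. The other three changes fall on bonds already present in the ring. The step drawn here, read from left to right, is a four-electron ring opening of a 2H-oxete.

The reactant `CC(=O)N(C)[C:5]1=[CH:8][C@@H:6](C)[O:3]1` is a four-membered ring of one oxygen and three carbons. In it, O3 is joined to C5 and to C6, and C8 links C5 and C6. C5 is drawn double-bonded to C8 and carries the nitrogen, which bears a methyl group and an acetyl group. C6 carries a methyl group and a hydrogen and is a stereocentre as drawn; C8 carries a hydrogen. The product `C/[CH:6]=[CH:8]/[C:5](=[O:3])N(C)C(C)=O` is an open chain: C5 and O3 make up a carbonyl group on the same nitrogen, and C8 and C6 make up a double bond, drawn trans, with the methyl group on C6.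

Three matters lie beyond these drawings: the height of the barrier, the place of the transition state, and the course of the bond changes. Here energies are given in electronic energy at B3LYP-D3(BJ)/def2-SVP in the gas phase, unless something else is named, and a barrier is counted from the minimum at the reactant end of the path. For the bonds, the bond orders are of Wiberg's kind, in the IAO basis and the charges are IAO charges.

Look at O3-C6, the bond that breaks. 2% into the stretch of the path in which the bonds change, the electronic energy at B3LYP-D3(BJ)/def2-SVP in the gas phase stands at 8.1 kcal/mol above the minimum at the reactant end of the path; O3-C6 is 1.61 Å long (bond order 0.82).

Where does the transition state lie? The transition state comes at 51% of the stretch of the path in which the bonds change. Judged by how far the bond changes have come, the transition state is central.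

How long is O3-C6 at that point? 51% into the stretch of the path in which the bonds change, the electronic energy at B3LYP-D3(BJ)/def2-SVP in the gas phase stands at 18.7 kcal/mol above the minimum at the reactant end of the path; O3-C6 is 1.95 Å long (bond order 0.50).

How high is the barrier of the step? In the calculation the step has an 18.7 kcal/mol barrier in electronic energy above the minimum at the reactant end of the path at B3LYP-D3(BJ)/def2-SVP in the gas phase. Beside it stands a 21.0 kcal/mol barrier in electronic energy above the minimum at the reactant end of the path at ωB97M-V/def2-TZVP//B3LYP-D3(BJ)/def2-SVP in the gas phase.

Do the bonds change in one stage or in several? Along the path the bonds change in one stage.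

At which point of the stretch is O3-C6 through the middle of its change? O3-C6 reaches half of its change at 54% of the stretch of the path in which the bonds change.

Now O3 and C6 again, on the product side of the transition state. 95% into the stretch of the path in which the bonds change, the electronic energy at B3LYP-D3(BJ)/def2-SVP in the gas phase stands at 6.9 kcal/mol above the minimum at the reactant end of the path; O3-C6 is 2.23 Å long (bond order 0.11).

The point at 95% of that stretch is not the path's end: its energy stands 40.1 kcal/mol above the minimum at the product end of the path. The step comes with a reaction energy of -33.2 kcal/mol in electronic energy between the minima at the two ends of the path at B3LYP-D3(BJ)/def2-SVP in the gas phase.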